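In `COC(=O)CC[C:9]#[CH:1].C[S:2][OH:5]>>COC(=O)CC/[CH:9]=[CH:1]/[S@@:2](C)=[O:5]`, two bonds have to be made, C9-H5 and C1-S2, and one has to be broken, O5-H5. The step drawn here, read from left to right, is a syn addition of a sulfenic acid to an alkyne over five centres, giving the vinyl sulfoxide. The left side holds two molecules. The alkyne `[CH:1]#[C:9]CCC(=O)OC` is a methyl ester whose carbonyl carbon is joined through two methylene groups to C9, the inner carbon of a terminal triple bond; the outer carbon, C1, carries one hydrogen. The sulfenic acid `C[S:2][OH:5]` has a methyl group and O5 on S2, and O5 carries H5. The right side holds one molecule, `COC(=O)CC/[CH:9]=[CH:1]/[S@@:2](C)=[O:5]`. H5 passes from O5 to C9, which also bears the ester chain, and S2 is attached to C1, which bears its own hydrogen. C9-C1 drops to a double bond, across which the ester chain on C9 and S2 on C1 are drawn trans. S2 now bears three groups, namely the methyl group, C1 and O5, and it is drawn as a stereocentre of one configuration. The sulfur-oxygen bond, single in the acid, is drawn double in the product. By reaction energy is meant the difference between the separate, relaxed molecules of the two sides; one set of geometries, optimised at B3LYP-D3(BJ)/def2-SVP, serves both levels; electronic energies in the gas phase are used throughout. This step's reaction energy reads -16.4 kcal/mol at B3LYP/def2-SVP and -25.9 kcal/mol at B3LYP-D3(BJ)/def2-SVP: the reaction energy shifts by -9.5 kcal/mol. For this class (289 counted steps), the median shift is -7.2 kcal/mol and eight of ten fall between -9.7 kcal/mol and -5.6 kcal/mol; this step, one of those counted, lies inside that span. Given a further step of the class, the estimate of the reaction energy at B3LYP-D3(BJ)/def2-SVP is the value at B3LYP/def2-SVP less 7.2 kcal/mol, with a margin of 2.5 kcal/mol (how far the span above reaches from its median); the margin tells how well the one level can stand in for the other in this class, not how accurate either is. On this step: -16.4 kcal/mol less 7.2 kcal/mol gives -23.6 kcal/mol, where B3LYP-D3(BJ)/def2-SVP gives -25.9 kcal/mol; the difference, 2.3 kcal/mol, is inside the margin.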